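`C[C@@H:2]1[CH:8]=[C:6](c2cccc(C#N)c2)[CH2:7][N:3]=[N:5]1`

C2 carries a methyl group and one hydrogen, and it is a stereocentre as drawn. C6 carries an aryl ring, a phenyl with a cyano group meta to the point of attachment. C8 carries one hydrogen, C7 is a plain methylene with two hydrogens, and N3 and N5 carry no groups at all. The whole reaction, labels on: `C[C@@H:2]1[CH:8]=[C:6](c2cccc(C#N)c2)[CH2:7][N:3]=[N:5]1>>C/[CH:2]=[CH:8]/[C:6](c1cccc(C#N)c1)=[CH2:7].[N:3]#[N:5]`.

Now the skeleton of the reactant, `C[C@@H:2]1[CH:8]=[C:6](c2cccc(C#N)c2)[CH2:7][N:3]=[N:5]1`. It is a six-membered ring with two neighbouring nitrogens and two double bonds, one between the nitrogens and one between carbons. Going round the ring from the methyl-bearing carbon: C2, C8, C6, C7, N3, N5, and back to C2. C8 and C6 share the carbon-carbon double bond, and N3 and N5 share the nitrogen-nitrogen double bond. Each nitrogen has one carbon neighbour: N5 is bonded to C2, and N3 to C7.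

What happens: two bonds break, C2-N5 and C7-N3, which opens the ring and lets the two nitrogens leave as dinitrogen, `[N:3]#[N:5]`, as N3-N5 rises to a triple bond. In the same step, C2-C8 rises to a double bond, C6-C7 rises to a double bond, and C8-C6 drops to a single bond.

The carbon product is the open-chain diene `[CH2:7]=[C:6](/[CH:8]=[CH:2]/C)c1cccc(C#N)c1`, a chain running C2, C8, C6, C7 with a double bond at each end. The methyl group stays on C2, and the double bond there is drawn in the (E) form, with the methyl group and C6 on opposite sides. C2 is no stereocentre in the product. C8 keeps its hydrogen. The aryl ring stays on C6, an inner carbon of the chain, with its cyano group still meta. C7 is the methylene end of the diene, with both its hydrogens. No bond of the methyl group, the aryl ring or the cyano group is among those that change.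

This reaction's class has a card, which rests on 36 reactions of our own computing; each is, as drawn, a retro-Diels-Alder loss of dinitrogen from a 3,6-dihydropyridazine to a diene, and has a path that joins its two ends; all of them are computed here along the path that forms the new stereogenic double bond in the (E) form, start from a 3,6-dihydropyridazine with groups beside nitrogen and on the double bond, and vary in the group on a double-bond carbon of 3,6-dihydropyridazine, with a fixed methyl group on the saturated ring carbon on the far side of the double bond; this reaction, of which the same holds, is not among them. The level is ωB97M-V/def2-TZVP//B3LYP-D3(BJ)/def2-SVP in the gas phase, the energies are electronic, and a barrier counts from the minimum at the reactant end of the path. From 11.6 kcal/mol to 12.9 kcal/mol run the middle eight tenths of the card's barriers; their median, 12.3 kcal/mol, is what the card estimates for this reaction. Tried on its own members, each left out in turn, the median of the others misses the calculated barrier by 0.5 kcal/mol on the mean; 97% of these estimates lie within two kcal/mol. This reaction's barrier from the calculation itself is 12.0 kcal/mol. Against the card's middle eight tenths this barrier lies inside the span. At 0.3 kcal/mol too high, the estimate's miss is about as large as the card's mean error of 0.5 kcal/mol. At the saddle point, C2-N5 measures 1.84 Å to 1.90 Å in eight of ten of the card's reactions; the estimate, their median, is 1.88 Å, the calculated length 1.89 Å, 0.01 Å apart; C7-N3 measures 1.74 Å to 1.81 Å in eight of ten of the card's reactions; the estimate, their median, is 1.78 Å, the calculated length 1.76 Å, 0.02 Å apart. Judged by how far the bond changes have come, the transition state is early.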